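The step as drawn is `CC[S@:4]([CH2:5][CH3:6])=[N:3]C(=O)c1ccoc1>>[CH2:6]=[CH2:5].CC[S:4][NH:3]C(=O)c1ccoc1`. The step drawn here, read from left to right, is a syn elimination of a sulfilimine over five centres, the nitrogen taking the beta hydrogen, giving an alkene and a sulfenamide.

In the reactant `CC[S:4]([CH2:5][CH3:6])=[N:3]C(=O)c1ccoc1`, S4 carries two ethyl groups and is drawn with a double bond to N3. C5 is the methylene carbon of one ethyl group, and C6 is its methyl carbon, which bears H6. N3 carries an acyl group: its carbonyl carbon is bonded to a carbon of a furan ring, a five-membered ring with one oxygen atom, at a position one carbon removed from that oxygen. No atom in the drawing has a formal charge. The H6-C6 bond breaks and the H6-N3 bond forms; the C5-S4 bond breaks as well, and C6-C5 rises to a double bond. The products are ethene, `[CH2:6]=[CH2:5]`, with C5 and C6 as its two methylene ends, and the sulfenamide `CC[S:4][NH:3]C(=O)c1ccoc1`, in which S4 is singly bonded to N3, and N3 bears the former H6 and the acyl group.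

The geometries are those optimised in the gas phase, and a solvent model enters by single-point energies on them; barriers are heights above the reactant at its lowest located minimum; every barrier here is an electronic energy at B3LYP-D3(BJ)/def2-SVP. From the gas phase to a conductor-like polarizable continuum model of acetonitrile this step's barrier goes from 26.7 kcal/mol to 27.1 kcal/mol; the shift with the change of medium is +0.4 kcal/mol. With 75 steps of this class counted, a median shift of +3.2 kcal/mol is found, and a span of +1.2 kcal/mol to +4.6 kcal/mol for eight of ten; this step is one of the counted; it lies below that span. With a further step of the class in view, to get the barrier in the conductor-like model of acetonitrile, add 3.2 kcal/mol to the one in the gas phase; the margin on that is 2.0 kcal/mol, the span's greatest distance from the median; the margin is on the shift alone, not on how true the continuum model is; the margin of this class is larger than half of its median shift (2.0 kcal/mol against 3.2 kcal/mol): in eight of ten counted steps the barrier shifts the same way, by +1.2 kcal/mol at one end and +4.6 kcal/mol at the other. Carried out on this step, the rule gives 26.7 kcal/mol plus 3.2 kcal/mol, that is 29.9 kcal/mol, beside 27.1 kcal/mol computed in the conductor-like model of acetonitrile, and that leaves 2.8 kcal/mol, outside the margin; without the 3.2 kcal/mol of the rule the gap is 0.4 kcal/mol, the smaller of the two: here the 3.2 kcal/mol takes the estimate further off. On the same geometries the more reliable ωB97M-V/def2-TZVP gives this step a gas-phase barrier of 36.2 kcal/mol.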